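`[H]/[N:9]=[C:2](\ON)[CH2:6]N`

I start from the ring of four reacting atoms at the saddle point: C2, H6, C6 and N9, in the step `[H]/[N:9]=[C:2](\ON)[CH2:6]N>>NO[CH:2]1[NH:9][CH:6]1N`. I read the reactant. C2 carries a double bond to N9, an oxygen with an amino group on it, and C6. C6 carries an amino group and H6. Now the product. C2, N9 and C6 make a three-membered ring, and the former H6 is bonded to C2. I list the changes. C2-H6 forms. C6-N9 forms. C6-H6 breaks. C2-N9 drops to a single bond.

Now the structures behind the energies. The saddle point and the minima on both sides were optimised at B3LYP-D3(BJ)/def2-SVP, in gas phase. Every other level I use is a single point on those structures. So I have three questions. How high is the barrier at each level? How far does it differ from one level to the next? What does the reaction energy come to at each?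

I begin at the level of the optimisation. Energies are given in electronic energy at B3LYP-D3(BJ)/def2-SVP in the gas phase, unless something else is named, and a barrier is counted from the minimum at the reactant end of the path. The hydrogen shift and the ring closure in this step come with a barrier in electronic energy above the minimum at the reactant end of the path at B3LYP-D3(BJ)/def2-SVP in the gas phase that comes to 71.6 kcal/mol. For the two ends I write down a reaction energy of 22.7 kcal/mol in electronic energy between the minima at the two ends of the path at B3LYP-D3(BJ)/def2-SVP in the gas phase.

I take one level at a time now. I keep the basis set and strip the dispersion term. The step has a barrier in electronic energy above the minimum at the reactant end of the path at B3LYP/def2-SVP//B3LYP-D3(BJ)/def2-SVP in the gas phase that comes to 71.5 kcal/mol. Its two ends give a reaction energy of 21.9 kcal/mol in electronic energy between the minima at the two ends of the path at B3LYP/def2-SVP//B3LYP-D3(BJ)/def2-SVP in the gas phase. What does the dispersion term do to the barrier itself? At B3LYP-D3(BJ)/def2-SVP, in electronic energy, the D3(BJ) dispersion term moves the barrier, counted from the minimum at the reactant end of the path, by 0.0 kcal/mol, which counts as about the same.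

Next comes a further single point on the same structures. I note a barrier in electronic energy above the minimum at the reactant end of the path at M06-2X/def2-TZVP//B3LYP-D3(BJ)/def2-SVP in the gas phase that comes to 77.0 kcal/mol. For the two ends I note a reaction energy of 19.4 kcal/mol in electronic energy between the minima at the two ends of the path at M06-2X/def2-TZVP//B3LYP-D3(BJ)/def2-SVP in the gas phase. How far is this barrier from my starting one? In electronic energy in the gas phase, the change from B3LYP-D3(BJ)/def2-SVP to M06-2X/def2-TZVP//B3LYP-D3(BJ)/def2-SVP raises the barrier, counted from the minimum at the reactant end of the path, by 5.4 kcal/mol.

One level remains, and I treat it the same way. The step now has a barrier in electronic energy above the minimum at the reactant end of the path at ωB97M-V/def2-TZVP//B3LYP-D3(BJ)/def2-SVP in the gas phase that comes to 77.0 kcal/mol. Its two ends give a reaction energy of 21.2 kcal/mol in electronic energy between the minima at the two ends of the path at ωB97M-V/def2-TZVP//B3LYP-D3(BJ)/def2-SVP in the gas phase. I ask the same question of this barrier. In electronic energy in the gas phase, the change from B3LYP-D3(BJ)/def2-SVP to ωB97M-V/def2-TZVP//B3LYP-D3(BJ)/def2-SVP raises the barrier, counted from the minimum at the reactant end of the path, by 5.4 kcal/mol.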